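At the reactant end of the path stand two separate molecules, and the claim to be tested is this reaction: `C[CH-:5]/[NH+:3]=[N:7]/O.[CH4:9]>>C[CH:5]([NH:3][NH:7]O)[CH3:9]`. What can be read off the drawing alone? The left-hand molecule is `C[CH-:5]/[NH+:3]=[N:7]/O`. In it, C5 carries a methyl group and a formal negative charge. C5 is bonded to N3, which carries one hydrogen and a formal positive charge, and N3 is double-bonded to N7, which bears a hydroxyl group. The other molecule is methane, `[CH4:9]`, and one of its hydrogens is named H9, on C9.

Now the right-hand side, `C[CH:5]([CH3:9])[NH:3][NH:7]O`. C9 stands on C5 as a methyl group, and the former H9 stands on N7. So C5-C9 forms, N7-H9 forms and C9-H9 breaks: two bonds form and one breaks. The two nitrogens are drawn with a single bond between them, N3 keeps its one hydrogen, and neither formal charge remains. C5 and N7 are not neighbours, since N3 stands between them, so the carbon and the hydrogen of methane end up on two different atoms.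

That much is bookkeeping, and it leaves the real questions open. Where along the path does the transition state lie? How high is it? Do the bonds change together or one after the other? The drawing answers none of these, so each must wait for a number, and a number means little until its terms are fixed. What follows is electronic energy at B3LYP-D3(BJ)/def2-SVP in the gas phase wherever nothing else is named, with each barrier counted from the complex of the two partners. Likewise, by bond order is meant the Wiberg bond order in the IAO basis.

Take the position of the saddle point to begin with. The transition state comes at 43% of the stretch of the path in which the bonds change. A place on the path is one measure, and the state of the bonds is another, so the second has to be checked as well. Judged by how far the bond changes have come, the transition state is central.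

What is there to see in the molecule at that saddle point? The atom to watch is H9, with its bonds to C9 and N7, and beside it the distance from C5 to C9. At 43% of the stretch of the path in which the bonds change the electronic energy at B3LYP-D3(BJ)/def2-SVP in the gas phase is 44.2 kcal/mol above the complex of the two partners, with C5-C9 at 2.38 Å (bond order 0.36), N7-H9 at 1.25 Å (0.52), C9-H9 at 1.45 Å (0.42).

How high, then, is the step? The calculation assigns it a barrier in electronic energy above the complex of the two partners at B3LYP-D3(BJ)/def2-SVP in the gas phase that comes to 44.2 kcal/mol. Right beside it stands a barrier in electronic energy above the complex of the two partners at ωB97M-V/def2-TZVP//B3LYP-D3(BJ)/def2-SVP in the gas phase that comes to 44.8 kcal/mol.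

A height says nothing about sequence, so the remaining question has to be asked on its own: do the bonds change together or one after the other? Along the path the bonds change in one stage. A sceptic still wants each bond timed separately. N7-H9 reaches half of its change at 41% of the stretch of the path in which the bonds change. C9-H9 reaches half of its change at 41% of that stretch. C5-C9 reaches half of its change at 49% of that stretch. The two new bonds can also be compared at the saddle point itself. At the transition state, C5-C9 is less advanced than N7-H9.

One more place needs checking, beyond the saddle point: the same three bonds, and the energy of the system there. At 95% of the stretch of the path in which the bonds change the electronic energy at B3LYP-D3(BJ)/def2-SVP in the gas phase is 8.0 kcal/mol above the complex of the two partners, with C5-C9 at 1.88 Å (bond order 0.89), N7-H9 at 1.02 Å (0.87), C9-H9 at 1.94 Å (0.03). At 95% of that stretch the path is not yet at its end: the energy there lies 29.3 kcal/mol above the minimum at the product end of the path. The calculation finds a -21.3 kcal/mol reaction energy in electronic energy between the minima at the two ends of the path at B3LYP-D3(BJ)/def2-SVP in the gas phase.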